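`C/[N:8]=[C:7](\C)[O:4][c:2]1ccccc1C(F)(F)F>>C[N:8]([C:7](C)=[O:4])[c:2]1ccccc1C(F)(F)F`

`CCC(=O)c1cccc[c:2]1[O:4]/[C:7](C)=[N:8]/C>>CCC(=O)c1cccc[c:2]1[N:8](C)[C:7](C)=[O:4]`

The two reactions drawn here belong to one class: read from left to right, each is a Chapman rearrangement.

The trifluoromethyl member and the propanoyl member share one reacting core. In each reactant, the benzene ring carbon C2 carries the oxygen O4, and O4 is bonded to the imidate carbon C7. C7 bears a methyl group and is double-bonded to the nitrogen N8, which bears a methyl group of its own. Each reactant is therefore an aryl imidate. In both reactions, the new bond C2-N8 forms and C2-O4 breaks. O4-C7 rises to a double bond, and C7-N8 drops to a single bond.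

The one group that is changed stands on the ring carbon next to C2, and that ring carbon is not among the labelled reacting atoms. In the trifluoromethyl member, this ring carbon carries a carbon with three fluorine atoms. In the propanoyl member, it carries a carbonyl carbon that bears an ethyl group, and this carbonyl group takes no part in the drawn bond changes. The other four ring carbons bear hydrogen in both molecules.

Each product is a tertiary amide. Its nitrogen N8 is bonded to the methyl group, to the ring at C2 and to the carbonyl carbon C7, which holds O4 and its methyl group. The ring substituent stands next to C2 in the product, as it does in the reactant.

The numbers compared are barriers at B3LYP-D3(BJ)/def2-SVP in the gas phase; the two barriers have the same kind of zero: the reactant at its lowest located minimum; at 1.0 kcal/mol or less a gap counts as too close to call; no structure is optimised anew for the other kind of energy: geometries and harmonic frequencies are those of B3LYP-D3(BJ)/def2-SVP; the zero-point-corrected energy is the electronic energy plus the zero-point energy of the harmonic vibrations.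

In electronic energy, the trifluoromethyl member has a barrier of 36.7 kcal/mol and the propanoyl member one of 33.7 kcal/mol, a gap of 3.0 kcal/mol with the propanoyl member as the lower.

The barriers in the zero-point-corrected energy are 35.4 kcal/mol for the trifluoromethyl member and 33.0 kcal/mol for the propanoyl member: the two lie 2.4 kcal/mol apart, and the propanoyl member has the lower barrier.

The barriers move by -1.3 kcal/mol for the trifluoromethyl member and by -0.7 kcal/mol for the propanoyl member between electronic energy and the zero-point-corrected energy; with its sign, as the propanoyl member's barrier less the trifluoromethyl member's, the gap reads -3.0 kcal/mol and then -2.4 kcal/mol: a move of 0.6 kcal/mol.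

Taking the counted pairs of the class together, 178 pairs of 132 reactions, a barrier's move has a median size of 1.6 kcal/mol, a gap's move one of 0.2 kcal/mol, and eight of ten gaps move by no more than 0.3 kcal/mol; where the gap is called in electronic energy, in 99 pairs, the order holds in the zero-point-corrected energy in 86, turns in none and is too close to call in 13; this pair is among those counted.

As for a further pair of this class, what the gap is in electronic energy serves as the estimate in the zero-point-corrected energy, and eight of ten stay within 0.3 kcal/mol of that; the barriers themselves move at least twice as far: 1.6 kcal/mol in the median against 0.2 kcal/mol; these numbers leave aside how near the harmonic treatment comes to the truth.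

With 0.6 kcal/mol, the move of this pair's gap lies beyond the allowance of 0.3 kcal/mol; the propanoyl member has the lower barrier in electronic energy and in the zero-point-corrected energy alike: the order holds.

How often such an estimate holds was counted on some computed cases of the class; for further cases it may hold less often.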